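`Brc1ccc([N:7]=[C:9]=[N:1]c2ccc(Br)cc2)cc1.[O:8]=[CH:3][OH:2]`

What changes, atom by atom, when this carbodiimide takes up formic acid?

Begin with the drawing, where a para-bromophenyl ring sits on N7 and another on N1, and C9 stands between these two nitrogens: `Brc1ccc([N:7]=[C:9]=[N:1]c2ccc(Br)cc2)cc1.[O:8]=[CH:3][OH:2]>>Brc1ccc([NH:7]/[C:9](=[N:1]/c2ccc(Br)cc2)[O:8][CH:3]=[O:2])cc1`.

The step drawn here, read from left to right, is an addition of a carboxylic acid to a carbodiimide over a ring of six, giving the O-acylisourea.

Two molecules stand on the left. In the carbodiimide, C9 has a double bond to N7 and a double bond to N1, and neither nitrogen carries a hydrogen. The two halves of this molecule are alike as drawn, each with its nitrogen and its brominated ring. In formic acid, C3 carries one hydrogen of its own, a double bond to O8 and a single bond to O2, and H2 sits on O2.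

One molecule stands on the right, and it holds every atom of both partners. Two bonds are new: C9-O8 forms, and N7-H2 forms. One bond is gone: O2-H2 breaks, and H2 passes from O2 to N7. N7-C9 drops to a single bond. Within the acid unit, O8-C3 drops to a single bond and C3-O2 rises to a double bond, so the two oxygens exchange their roles. O8 now bridges C9 and C3, and O2 is the doubly bonded oxygen of a formyl group on O8. The two nitrogens now differ: N7 bears the former H2, its ring and C9 by single bonds, while N1 bears its ring and a double bond to C9. C9 carries three neighbours, namely N7, N1 and O8.

Electronic energies in the gas phase are used throughout; the geometries come from B3LYP-D3(BJ)/def2-SVP and stay the same at both levels; a reaction energy is the difference between the separate, relaxed molecules of the two sides. This step's reaction energy is -14.5 kcal/mol at M06-2X/def2-TZVP and -15.8 kcal/mol at ωB97M-V/def2-TZVP; that is a shift of -1.3 kcal/mol. In this class, with 71 steps counted, the same change of level shifts the reaction energy by -1.1 kcal/mol in the median, by -1.4 kcal/mol to -0.8 kcal/mol in eight of ten; this step is among those counted and lies inside that span. For a further step in this class, take 1.1 kcal/mol off the value at M06-2X/def2-TZVP, and the result estimates that step's reaction energy at ωB97M-V/def2-TZVP, with a margin of 0.3 kcal/mol, that span's farthest reach from its median; that margin is on the change of level alone. On this step: -14.5 kcal/mol less 1.1 kcal/mol gives -15.6 kcal/mol; at ωB97M-V/def2-TZVP the calculation gives -15.8 kcal/mol, a gap of 0.2 kcal/mol, inside the margin; taken over unchanged, the value at M06-2X/def2-TZVP would lie 1.3 kcal/mol from the one at ωB97M-V/def2-TZVP.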